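In `COc1ccc2nn(nc2c1)-c1ccc(cc1)OC[C:7](C)C.[CH2:6]=[CH:5]C(OC)=O>>C(OC)(=O)[CH:5][CH2:6][C:7](COc1ccc(cc1)-n1nc2c(n1)ccc(c2)OC)(C)C` one bond has to be made, C7-C6, and none has to be broken outright; C6-C5, the double bond of the methyl acrylate, becomes a single bond. In kind, the step is an addition of a carbon radical to an alkene bearing an acceptor group. Consider the atoms involved. C7 in the substrate is the radical carbon; it bears two methyl groups and a methylene group, and that methylene group is joined through an oxygen atom to a benzene ring. The alkene of the methyl acrylate has two different ends: C6 is a bare methylene end, and C5 carries one hydrogen and the ester group. The new bond goes to C6, so in the product C5 is the radical carbon, directly bonded to the ester group, and C7 has four carbon neighbours. How far apart are C7 and C6 at the saddle point? What length does C6-C5 have in that structure? The saddle point shows C7-C6 measuring 2.30 Å at the transition state and C6-C5 at 1.35 Å in the transition structure. Beside these two lengths stand C6-C5 at 1.33 Å at the reactant end of the path, C6-C5 at 1.48 Å in the path's last minimum and C7-C6 at 1.55 Å at the end of the path. How high is the barrier to this structure, and what energy does the whole step have? For the energies, values are gas-phase electronic energy, measured from the partners' complex. The neural network potential OrbMol v2 yielded both energies and geometries. The computation yields a barrier that comes to 2.8 kcal/mol. For the balance of the step, it gives a reaction energy that comes to -26.5 kcal/mol from one end of the path to the other. A single conformer and arrangement of the partners was followed, and a lower one may exist. The potential approximates ωB97M-V with def2-TZVPD.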